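Which bonds have to be made and which broken in `C[C:7](C)=[S+:4][O-:3].CC[C:5](C(=O)OC)=[CH2:8]>>CC[C@@:5]1(C(=O)OC)[C:7](C)(C)[S:4][O:3][CH2:8]1`? As drawn, from left to right, this step is a 1,3-dipolar cycloaddition of a sulfine (a thiocarbonyl oxide) to an alkene. You make two new bonds, C7-C5 and O3-C8. And what do you lose? No pair of atoms comes apart: C7-S4 drops to a single bond, and C5-C8 drops to a single bond.

What are you starting from? On the left stands the sulfine `C[C:7](C)=[S+:4][O-:3]`. Its C7 carries two methyl groups and a double bond to S4; S4 bears the formal positive charge, and O3, attached to S4, bears the formal negative charge. The partner is the alkene `[CH2:8]=[C:5](CC)C(=O)OC`. Look at its two double-bonded carbons: C5 carries an ethyl group and the methoxycarbonyl group, and C8 is a methylene end.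

What do you have on the right? One molecule, `CC[C@:5]1(C(=O)OC)[CH2:8][O:3][S:4][C:7]1(C)C`, with a five-membered ring and no formal charges. S4 sits in that ring between C7 and O3. C7 keeps its two methyl groups, C5 keeps its ethyl and ester groups, and C8 is a ring methylene joined to O3 and C5.

A reaction energy is the difference between the separate, relaxed molecules of the two sides; all energies are electronic energies in the gas phase; one set of geometries, optimised at B3LYP-D3(BJ)/def2-SVP, serves both levels. This step's reaction energy is -33.8 kcal/mol at B3LYP-D3(BJ)/def2-SVP and -27.2 kcal/mol at ωB97M-V/def2-TZVP: the reaction energy shifts by +6.6 kcal/mol. In this class, with 512 steps counted, the median shift is +8.1 kcal/mol, with eight of ten between +6.5 kcal/mol and +9.6 kcal/mol; this step is among those counted and lies inside that span. With a further step of this class in hand, add 8.1 kcal/mol to its reaction energy at B3LYP-D3(BJ)/def2-SVP to estimate the one at ωB97M-V/def2-TZVP, with a margin of 1.6 kcal/mol, that span's farthest reach from its median; it is the shift's spread that the margin measures: how near either level comes to the true value is another matter. Applied to this step, the rule turns -33.8 kcal/mol into -25.7 kcal/mol (plus 8.1 kcal/mol), against -27.2 kcal/mol at ωB97M-V/def2-TZVP, 1.5 kcal/mol away, inside the margin.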